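On seeing the linear diyne aldehyde `C#CC#CC=O`, the forecaster thought of bending. A chain of this kind would have to fold at its middle carbon to bring the two flanking alkyne carbons within reach of each other. The forecaster reasoned that all three reacting carbons should leave their linear arrangement at a heavy price. It reasoned further that the drawn product should lie high above the starting chain, since it would combine a small ring with separated charges. The formyl group was expected to give only weak help to the positive ring carbon (a mistake, since formyl is an electron acceptor and tends to destabilise a positive charge), and it was expected to do nothing for the negative end. From such a climb the forecaster inferred a transition state that should already look like the product. The barrier was then expected to stand only a little above the reaction energy, and the forecaster judged that it should be costly. For the new bond the forecaster pictured a distance that would be near that of a finished single bond, with a small contraction still expected afterwards.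

The drawing itself is quickly read. In `C#[C:9][C:3]#[C:6]C=O>>[CH-]=[C:9]1[C+:3]=[C:6]1C=O` the atoms C9, C3 and C6 end up as a ring of three atoms. C6-C9 forms as the new bond. C6 keeps the formyl group. C3 carries the formal positive charge in the product `[CH-]=[C:9]1[C+:3]=[C:6]1C=O`, and the formal negative charge sits on the terminal carbon outside the ring, which bears the hydrogen. The triple bond drawn between C3 and C6 is drawn as a double bond in the product, and so is the triple bond between C9 and the terminal carbon.

Now to what the calculation gives, geometry before energy. It finds that the path runs in one stage, and the saddle point carries a single imaginary frequency of 338i cm-1. The closing contact is found as C6-C9 at 1.73 Å at the transition state, and the ring bond settles as C6-C9 at 1.53 Å at the product end of the path.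

For the electronic side a convention is needed: charges are IAO charges and bond orders are Wiberg bond orders in the IAO basis, at B3LYP-D3(BJ)/def2-SVP. The calculation gives C6-C9 with a bond order of 0.45 at the transition state, and C6-C9 has covered 61% of the way to its product bond order. The other two edges of the ring appear as C6-C3 with a bond order of 2.04 and C3-C9 with a bond order of 0.95. On the two carbons that join, the calculation puts C6 with a charge of -0.05 e at the reactant end of the path and C9 with a charge of -0.02 e. At the top of the path it gives C6 with a charge of 0.06 e at the transition state and C9 with a charge of 0.02 e.

How high is the climb? A word on bookkeeping comes in here: unless something else is named, an energy here is an electronic energy at ωB97M-V/def2-TZVP on geometries from B3LYP-D3(BJ)/def2-SVP in the gas phase, and a barrier is counted from the minimum at the reactant end of the path. The calculation arrives at a 53.7 kcal/mol barrier in electronic energy above the minimum at the reactant end of the path at ωB97M-V/def2-TZVP//B3LYP-D3(BJ)/def2-SVP in the gas phase. For the whole step it gives a reaction energy of 52.2 kcal/mol in electronic energy between the minima at the two ends of the path at ωB97M-V/def2-TZVP//B3LYP-D3(BJ)/def2-SVP in the gas phase. A check with other functionals is at hand, and the same saddle point gives a barrier in electronic energy above the minimum at the reactant end of the path in the gas phase of 56.7 kcal/mol at B3LYP-D3(BJ)/def2-SVP, 54.8 kcal/mol at M06-2X/def2-TZVP and 53.7 kcal/mol at ωB97M-V/def2-TZVP.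

That leaves the three guesses, taken one by one. On the height of the climb, the blind forecast of 58.0 kcal/mol for the barrier in electronic energy above the minimum at the reactant end of the path at ωB97M-V/def2-TZVP//B3LYP-D3(BJ)/def2-SVP in the gas phase came out 4.3 kcal/mol too high. On the new bond, the blind forecast of 1.78 Å for C6-C9 at the transition state came out 0.05 Å too long, which counts as a hit. On where the saddle point lies along the path, the blind forecast that the transition state would be late holds: this is a late transition state.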